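Note to self: the forecaster had the drawn structures, the list of bonds that change, the level and the medium, and it had no number from the calculation. The reaction as drawn: `C/[N+:8]([CH2-:5])=[CH:6]/[C:9](C)=O.C[C:3]#[C:7]C(F)F>>C[N:8]1[CH2:5][C:3](C)=[C:7](C(F)F)[C@@H:6]1[C:9](C)=O`. The step drawn here, read from left to right, is a 1,3-dipolar cycloaddition of an azomethine ylide to an alkyne. Partner A is `[CH2-:5]/[N+:8](C)=[CH:6]\[C:9](C)=O`, which bears C5, C6, N8 and C9, and partner B is `C[C:3]#[C:7]C(F)F`, which bears C3 and C7.

Reading the drawing: in partner A, N8 carries a methyl group and a formal positive charge and is doubly bonded to C6. C5 is a methylene end with a formal negative charge, and C6 also carries an acetyl group through its carbonyl carbon C9. In partner B, C3 and C7 are joined by a triple bond, with a methyl group on C3 and a difluoromethyl group on C7. Two bonds form, C6-C7 and C5-C3. The drawn product has a five-membered ring holding one nitrogen and one carbon-carbon double bond.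

The forecaster reasoned that the filled orbital of partner A would feed the empty orbital of partner B. It thought the largest coefficient of that filled orbital should sit on C5, and that the acetyl group should pull density away from C6. It reasoned that the difluoromethyl group on C7 should shift the largest coefficient of the empty orbital toward C3. The forecaster concluded that C5-C3 should be the shorter forming bond at the transition state, and that C6-C7 should stay the longer one. The forecaster pictured both forming bonds as still long there, and it inferred that the transition state would be early. The forecaster reasoned that the ketone should lower the energy of partner A. It thought the difluoromethyl group would make up for that only in part, and it guessed a barrier above the complex from those two points.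

Now the saddle point. The calculation finds a single imaginary frequency of 301i cm-1, and the path has a single stage.

Take C5-C3. The optimised structure has C5-C3 measuring 2.32 Å at the transition state. The forecast of 2.20 Å for C5-C3 turned out 0.12 Å too short, which counts as a hit.

On to the other forming bond, with C6-C7 measuring 2.51 Å. The forecast of 2.50 Å for C6-C7 turned out 0.01 Å too short, which counts as a hit. For scale, the path closes with C6-C7 measuring 1.51 Å at the product end of the path and C5-C3 measuring 1.51 Å. Of the stretching of the two forming bonds in the imaginary mode, C5-C3 makes up 75%.

Bond orders next. Charges are IAO charges and bond orders are Wiberg bond orders in the IAO basis, at B3LYP-D3(BJ)/def2-SVP. The saddle point carries a bond order of 0.18 for C6-C7 at the transition state and a bond order of 0.26 for C5-C3. Around these two, the same structure has a bond order of 2.50 for C7-C3, a bond order of 1.15 for C6-C9 and a bond order of 1.39 for C5-N8. In terms of progress, C6-C7 has covered 18% of the way to its product bond order, and C5-C3 has covered 26% of the way to its product bond order. On average the two forming bonds stand at 22% of their change in bond order. The blind forecast that the transition state would be early holds: the transition state is early.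

Now the electrons. In the computed structure, partner A has given up 0.13 e of charge at the transition state, and partner B has taken up 0.13 e of charge at the transition state. For the orbitals, partner A has the HOMO of partner A at -5.2 eV at B3LYP-D3(BJ)/def2-SVP and the LUMO of partner A at -1.3 eV at B3LYP-D3(BJ)/def2-SVP. Partner B has the HOMO of partner B at -7.8 eV at B3LYP-D3(BJ)/def2-SVP and the LUMO of partner B at 0.2 eV at B3LYP-D3(BJ)/def2-SVP. The gap from the HOMO of partner B to the LUMO of partner A at B3LYP-D3(BJ)/def2-SVP, 6.6 eV, is larger than the gap from the HOMO of partner A to the LUMO of partner B at B3LYP-D3(BJ)/def2-SVP, 5.4 eV.

Energies last. Unless the sentence names something else, read every energy as electronic energy at ωB97M-V/def2-TZVP on geometries from B3LYP-D3(BJ)/def2-SVP in the gas phase and every barrier as measured from the complex of the two partners. The whole step comes out with a -63.5 kcal/mol reaction energy in electronic energy between the minima at the two ends of the path at ωB97M-V/def2-TZVP//B3LYP-D3(BJ)/def2-SVP in the gas phase. The crossing itself costs a 12.3 kcal/mol barrier in electronic energy above the complex of the two partners at ωB97M-V/def2-TZVP//B3LYP-D3(BJ)/def2-SVP in the gas phase. The blind forecast of 15.0 kcal/mol for the barrier in electronic energy above the complex of the two partners at ωB97M-V/def2-TZVP//B3LYP-D3(BJ)/def2-SVP in the gas phase turned out 2.7 kcal/mol too high.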